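What the forecaster has in front of it is the pair of structures, the bonds that change, the level and the medium, and it has no number from the calculation. So let us put on the board what it sees, the reaction as drawn: `CO[C:9]([CH:8]=[CH2:3])=[CH2:1].CC(=O)[C:7]#[C:2]C(F)(F)F>>CO[C:9]1=[CH:8][CH2:3][C:2](C(F)(F)F)=[C:7](C(C)=O)[CH2:1]1`.

As drawn, from left to right, this step is a Diels-Alder reaction with an alkyne as the dienophile.

Turning an acyl group about its bond to the alkyne carbon can give more than one saddle point, and only one of them is given here, so its barrier is not shown to be the lowest; in a check of twelve reactions of ester and ketone alkynes (b3lyp-d3bj with def2-svp, three starts each, one group turned) two or three were found, the next about as high as the lowest on ten.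

Partner A is `[CH2:3]=[CH:8][C:9](=[CH2:1])OC`, which bears C1, C3, C8 and C9, and partner B is `CC(=O)[C:7]#[C:2]C(F)(F)F`, which bears C2 and C7.

We read the drawing first. C1 and C3 are the two ends of the diene, C9 carries the methoxy group, C7 carries the acetyl group and C2 carries the trifluoromethyl group. Two bonds form, C3-C2 and C1-C7, and a six-membered ring closes. In the drawn product C8-C9 has risen to a double bond, while C3-C8 and C9-C1 have dropped to single bonds. The triple bond C2-C7 is drawn as a double bond in the ring.

Now we follow the forecaster. The forecaster reasoned that the lone pair on the methoxy oxygen would push electron density through the diene. It reasoned that this would make C1 the stronger nucleophilic end and C3 the weaker one. The forecaster argued that the acetyl group would make C2 electrophilic by conjugation and that the trifluoromethyl group would make C7 electrophilic by induction. It concluded that these two pulls would work against each other in this pairing. The forecaster expected C1-C7 to be somewhat shorter than C3-C2 at the saddle point, with both bonds fairly long. The forecaster thought the bending of the linear triple bond should cost energy. It reasoned that the pairing of the methoxy diene with the doubly activated alkyne should bring the barrier down. From long forming bonds and a partly bent alkyne the forecaster concluded that the transition state would be early.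

We turn to the calculation and take the bonds one at a time. Along the path the bonds change in one stage.

The optimised structure has a C3-C2 distance of 2.56 Å at the transition state, and the forecast of 2.30 Å for C3-C2 was 0.26 Å too short. For the other new bond we find a C1-C7 distance of 2.21 Å. The forecast of 2.20 Å for C1-C7 was 0.01 Å too short, which counts as a hit. The finished ring has a C3-C2 distance of 1.51 Å at the product end of the path and a C1-C7 distance of 1.51 Å.

Distances alone leave the electrons out of the discussion, and for those we need a definition: bond orders are Wiberg bond orders in the IAO basis and charges are IAO charges, at B3LYP-D3(BJ)/def2-SVP. Looking at the new bonds, we have C3-C2 with a bond order of 0.17 at the transition state and C1-C7 with a bond order of 0.31. Inside partner A we find C8-C9 with a bond order of 1.20, C3-C8 with a bond order of 1.72 and C9-C1 with a bond order of 1.47. In partner B we find C2-C7 with a bond order of 2.41.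

How far have the new bonds come? C3-C2 has covered 16% of the way to its product bond order, and C1-C7 has covered 31% of the way to its product bond order. On average the two forming bonds stand at 23% of their change in bond order. That brings us to the look of the saddle point: the blind forecast that the transition state would be early holds: this is an early transition state.

Charge moves between the two molecules as well: partner A has given up 0.20 e of charge at the transition state, and partner B has taken up 0.20 e of charge at the transition state. On the diene end we can set -0.42 e on C1 at the reactant end of the path beside -0.33 e on C1 at the transition state.

For the energies we write the convention on the board: unless something else is named, an energy here is an electronic energy at ωB97X-D/def2-SVP on geometries from B3LYP-D3(BJ)/def2-SVP in the gas phase and a barrier is counted from the separated molecules. We begin by splitting the climb into what each partner pays and what the two get back. The 11.1 kcal/mol of electronic energy to distort partner A, the 13.9 kcal/mol of electronic energy to distort partner B and the electronic interaction energy of -18.2 kcal/mol between them add up to the barrier of 6.8 kcal/mol in electronic energy above the separated molecules at B3LYP-D3(BJ)/def2-SVP in the gas phase. The electronic distortion energy of partner A at B3LYP-D3(BJ)/def2-SVP in the gas phase, 11.1 kcal/mol, is smaller than that of partner B, 13.9 kcal/mol.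

Over the whole step the ring closure comes with a reaction energy of -78.7 kcal/mol between the separate, relaxed molecules of the two sides, in electronic energy at ωB97X-D/def2-SVP//B3LYP-D3(BJ)/def2-SVP in the gas phase.

For the climb itself, the calculation gives a barrier of 11.3 kcal/mol above the separated molecules, in electronic energy at ωB97X-D/def2-SVP//B3LYP-D3(BJ)/def2-SVP in the gas phase. The blind forecast of 15.0 kcal/mol for the barrier in electronic energy above the separated molecules at ωB97X-D/def2-SVP//B3LYP-D3(BJ)/def2-SVP in the gas phase was 3.7 kcal/mol too high. For steps of this kind the more reliable ωB97M-V/def2-TZVP puts the reaction energy about 6 kcal/mol higher than ωB97X-D/def2-SVP does, which would make it about -73 kcal/mol for this step. ωB97M-V/def2-TZVP also gives this step a barrier of 14.3 kcal/mol.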